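In `O=C(C(F)(F)F)/[C:4](=[CH:8]/[CH:5]=[CH2:3])[CH:7]=[CH2:9]>>O=C(C(F)(F)F)[C:4]1=[CH:7][CH2:9][CH2:3][CH:5]=[CH:8]1` one bond has to be made, C3-C9, and no bond has to be broken outright. C5-C8 and C4-C7 rise to double bonds, while C3-C5, C8-C4 and C7-C9 drop to single bonds. The open chain closes to a six-membered ring. The partner in the comparison is `[CH2:3]=[CH:5]/[CH:8]=[C:4](\[CH:7]=[CH2:9])c1ccc(C(C)=O)cc1`, which undergoes the same change of bonds and differs in one group only. That group stands on C4. In the trifluoroacetyl member C4 carries a carbonyl carbon bearing a trifluoromethyl group; in the 4-acetylphenyl member C4 carries a phenyl ring with an acetyl group opposite the point of attachment. C4 is neither end of the new bond: it stands next to C7, the neighbour of C9, and it is also an end of C4-C7 and of C8-C4.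

What does the exchange of this group do to the barrier? How long is the new bond at each saddle point, and where does each step end? Unless the sentence names something else, read every energy as electronic energy at ωB97M-V/def2-TZVP on geometries from B3LYP-D3(BJ)/def2-SVP in the gas phase and every barrier as measured from the reactant at its lowest located minimum. For this pair, from the 4-acetylphenyl member to the trifluoroacetyl member the barrier in electronic energy above the reactant at its lowest located minimum at ωB97M-V/def2-TZVP//B3LYP-D3(BJ)/def2-SVP in the gas phase goes down by 3.6 kcal/mol, from 29.2 kcal/mol to 25.6 kcal/mol.

The bond to look at in the two transition states is C3-C9, the one drawn as new. C3-C9 at the transition state of the 4-acetylphenyl member, 2.26 Å, and that bond at the transition state of the trifluoroacetyl member, 2.27 Å, are about the same. How far has each member come at its saddle point? By bond order is meant the Wiberg bond order in the IAO basis, at B3LYP-D3(BJ)/def2-SVP. In the calculation, the transition state of the 4-acetylphenyl member is central, while the transition state of the trifluoroacetyl member is early.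

At the other end of the path stand the two products, `O=C(C1=CCCC=C1)C(F)(F)F` and `CC(=O)c1ccc(C2=CCCC=C2)cc1`. The reaction energy in electronic energy between the reactant and the product, each at its lowest located minimum at ωB97M-V/def2-TZVP//B3LYP-D3(BJ)/def2-SVP in the gas phase for the trifluoroacetyl member, -25.7 kcal/mol, is lower than that for the 4-acetylphenyl member, -21.0 kcal/mol. A second reading of the two barriers comes from the method that supplied the geometries: the barrier in electronic energy above the reactant at its lowest located minimum at B3LYP-D3(BJ)/def2-SVP in the gas phase for the 4-acetylphenyl member, 26.6 kcal/mol, is higher than that for the trifluoroacetyl member, 22.9 kcal/mol.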